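Five atoms make up the ring in which the bonds change, and the reaction as drawn names them: `C[N:2]=[N+:3]=[N-:7].COC[C:5]#[N:9]>>COC[c:5]1[n:2](C)[n:3][n:7][n:9]1`. Read along the azide, the chain runs N2, N3, N7, with the methyl group on N2. The azide is drawn with a plus on N3 and a minus on N7, while the product carries no formal charges. The cyano group brings C5 and N9, and C5 carries the methoxymethyl arm. N2 has to reach C5 and N7 has to reach N9. The new bonds N2-C5 and N7-N9 close the ring, and the methyl group ends up on a ring nitrogen right next to the carbon that bears the arm.

As drawn, from left to right, this step is a 1,3-dipolar cycloaddition of an organic azide to a cyano group.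

A synthetic chemist wants one number for the climb over this saddle point, and that number comes in several versions. Which kind of energy is being quoted? How far does the figure move from one kind to the next? What do other levels of theory make of the same structures? And what does a solvent model do to it?

Start from the plainest version. The setting, unless another is named: electronic energy, ωB97M-V/def2-TZVP//B3LYP-D3(BJ)/def2-SVP, the gas phase, with a barrier measured from the separated molecules. For the climb over the saddle point, the calculation finds a 22.6 kcal/mol barrier at ωB97M-V/def2-TZVP//B3LYP-D3(BJ)/def2-SVP in the gas phase, in electronic energy, above the separated molecules.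

Now the vibrations of the molecules enter, one correction at a time. Zero-point energy comes next, with a 23.7 kcal/mol barrier at ωB97M-V/def2-TZVP//B3LYP-D3(BJ)/def2-SVP in the gas phase, in electronic energy with zero-point energy, above the separated molecules. Enthalpy gives a 23.0 kcal/mol barrier at ωB97M-V/def2-TZVP//B3LYP-D3(BJ)/def2-SVP in the gas phase, in enthalpy, above the separated molecules. Free energy is the next version, and here the saddle point stands at a 36.0 kcal/mol barrier at ωB97M-V/def2-TZVP//B3LYP-D3(BJ)/def2-SVP in the gas phase, in free energy (harmonic, 1 atm), above the separated molecules. Changing the standard state yields a 34.1 kcal/mol barrier at ωB97M-V/def2-TZVP//B3LYP-D3(BJ)/def2-SVP in the gas phase, in free energy (harmonic, 1 M), above the separated molecules.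

The treatment of low modes after Grimme gives each vibration an entropy between that of a harmonic oscillator and that of a free rotor, closer to the rotor the softer the vibration, while zero-point energy and enthalpy stay harmonic. This version comes to a 36.5 kcal/mol barrier at ωB97M-V/def2-TZVP//B3LYP-D3(BJ)/def2-SVP in the gas phase, in free energy (low modes after Grimme, 1 atm), above the separated molecules. Its companion at the other standard state is a 34.6 kcal/mol barrier at ωB97M-V/def2-TZVP//B3LYP-D3(BJ)/def2-SVP in the gas phase, in free energy (low modes after Grimme, 1 M), above the separated molecules.

What do other levels say about the same structures? In the calculation, keeping the structures of the saddle point and of the minima on both sides as B3LYP-D3(BJ)/def2-SVP gave them, the barrier in electronic energy above the separated molecules in the gas phase is 16.4 kcal/mol at B3LYP-D3(BJ)/def2-SVP, 21.9 kcal/mol at B3LYP-D3(BJ)/def2-TZVP, 19.4 kcal/mol at ωB97X-D/def2-SVP and 22.6 kcal/mol at ωB97M-V/def2-TZVP. Taken one at a time, set against B3LYP-D3(BJ)/def2-SVP, B3LYP-D3(BJ)/def2-TZVP//B3LYP-D3(BJ)/def2-SVP raises the barrier, counted from the separated molecules, by 5.5 kcal/mol; both barriers are in electronic energy in the gas phase. Likewise, set against B3LYP-D3(BJ)/def2-SVP, ωB97X-D/def2-SVP//B3LYP-D3(BJ)/def2-SVP raises the barrier, counted from the separated molecules, by 3.0 kcal/mol; both barriers are in electronic energy in the gas phase.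

Last comes the medium, with two continuum models for each of two solvents. For the first model of the polar pair, the barrier, counted from the separated molecules, rises by 1.7 kcal/mol on the way from the gas phase into a conductor-like polarizable continuum model of acetonitrile, at B3LYP-D3(BJ)/def2-SVP, in electronic energy. With the second, the barrier, counted from the separated molecules, moves by 0.4 kcal/mol on the way from the gas phase into the SMD (solvation model based on density) continuum model of acetonitrile, at B3LYP-D3(BJ)/def2-SVP, in electronic energy: the two values count as about the same. Turning to the other solvent, the barrier, counted from the separated molecules, rises by 1.1 kcal/mol on the way from the gas phase into a conductor-like polarizable continuum model of toluene, at B3LYP-D3(BJ)/def2-SVP, in electronic energy. There, with the second model, the barrier, counted from the separated molecules, moves by 0.5 kcal/mol on the way from the gas phase into the SMD (solvation model based on density) continuum model of toluene, at B3LYP-D3(BJ)/def2-SVP, in electronic energy: the two values count as about the same.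

The path ends in the five-membered ring `COCc1nnnn1C`. The step shows a -29.9 kcal/mol reaction energy at B3LYP-D3(BJ)/def2-SVP in the gas phase, in electronic energy, between the minima at the two ends of the path. The step has a -32.7 kcal/mol reaction energy at ωB97M-V/def2-TZVP//B3LYP-D3(BJ)/def2-SVP in the gas phase, in electronic energy, between the minima at the two ends of the path.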